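Student: Which groups sit at the reacting atoms in this step, and which bonds change between them?

Tutor: Take the drawing of the reaction, `c1ccc([N-:3][N+:8]#[CH:5])cc1.c1csc([CH:9]=[O:7])c1>>c1ccc([N:3]2[N:8]=[CH:5][O:7][C@H:9]2c2cccs2)cc1`, and start at the left. A phenyl group sits on N3, which carries a formal negative charge and is joined to N8, which carries a formal positive charge. N8 is joined by a triple bond to C5, and C5 bears one hydrogen. In the second molecule, C9 is an aldehyde carbon: it bears a hydrogen, a double bond to O7, and a thiophene ring attached through the ring carbon next to sulfur.

As drawn, from left to right, this step is a 1,3-dipolar cycloaddition of a nitrile imine to a carbonyl group.

Now compare the two sides of the drawing. Two new bonds appear: C5-O7 forms at one end of the three-atom chain, and N3-C9 forms at the other. O7-C9 drops to a single bond. C5-N8 is a triple bond on the left and a double bond on the right. The drawn product carries neither of the formal charges. It contains a five-membered ring made up of N3, N8, C5, O7 and C9. C9 now holds N3, O7, the thiophene ring and a hydrogen, and it is drawn as a stereocentre with a defined configuration. C5 holds O7, N8 and its hydrogen.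

The barriers told here are electronic energies, all at B3LYP-D3(BJ)/def2-SVP; a barrier is counted from the separated molecules; the structures are the gas-phase ones throughout, and a solvent model is laid on them in single-point calculations. The barrier of this step is 2.0 kcal/mol in the gas phase, 4.5 kcal/mol in a conductor-like polarizable continuum model of acetonitrile, a shift of +2.5 kcal/mol with the change of medium. Across the 54 steps counted in this class, the median of the shifts is +2.9 kcal/mol, and +1.8 kcal/mol to +4.0 kcal/mol is the span of eight in ten; this step is one of the counted; it lies within that span. Where a further step of this class comes in, the class's rule gives that step's barrier in the conductor-like model of acetonitrile as the one in the gas phase plus 2.9 kcal/mol, in most cases within 1.1 kcal/mol (so far does the span reach from its median); no error of a continuum model is in that margin, only the spread of the shift. Taking this step as the case, 2.0 kcal/mol plus 2.9 kcal/mol is 4.9 kcal/mol, while the conductor-like model of acetonitrile gives 4.5 kcal/mol; the two lie 0.4 kcal/mol apart, inside the margin; without the 2.9 kcal/mol of the rule the gap is 2.5 kcal/mol.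

How often such an estimate holds was counted on some computed cases of the class; for further cases it may hold less often.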